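The forecaster thought first of the methyl group and of what it has to do. It reasoned that a methyl carbon would have to sit between its old partner and its new one. The forecaster argued that such a carbon has neither a lone pair nor a pi system with which it could grip both partners at once. The bridging position should therefore be costly, and the barrier was expected to be high.

What could soften that cost? The forecaster thought that the hydroxyl group might push electron density toward the carbon that gives up the methyl. It reasoned that the nitroso nitrogen could take up the methyl with its lone pair. Even so, the forecaster expected the climb to remain a high one.

How would the saddle point look? The forecaster pictured the methyl carbon between the two partners, with both partial bonds expected to be long and roughly equal. The forming bond to nitrogen was guessed to be a little the longer of the two. The transition state should then be central, neither close to the reactant nor close to the products.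

What do the drawn structures themselves say? The reactant is `O=[N:3][CH2:5][CH:1](O)[CH3:7]`. In it the methyl carbon C7 is bonded to C1, which also bears the hydroxyl group, and C1 is bonded to C5, which carries the nitroso nitrogen N3. The products are `O[CH:1]=[CH2:5]` and `O=[N:3][CH3:7]`. Between the two sides C7-N3 forms, C1-C7 breaks and C5-N3 breaks. C1-C5 rises to a double bond. The reacting atoms C7, C1, C5 and N3 form a ring of four atoms at the transition state.

Bond orders (Wiberg, IAO basis) and IAO charges are ours, at B3LYP-D3(BJ)/def2-SVP on the geometries of the RGD1 data set. The saddle point and the energies are that set's own: electronic energies at B3LYP-D3/TZVP in the gas phase, each side as the set optimised it, each molecule on its own. The set assigned the saddle point to this reaction with a trained classifier, and it reports no path followed from it at a DFT level.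

Where does the methyl carbon stand relative to nitrogen? The optimised saddle point has a C7-N3 distance of 2.01 Å at the transition state. On this forming bond: the forecast of 2.20 Å for C7-N3 was 0.19 Å too long.

And how long is the bond that the methyl group gives up? In the same structure there is a C1-C7 distance of 2.28 Å. The forecast of 2.10 Å for C1-C7 was 0.18 Å too short.

What of the third bond of the ring, C5-N3? The geometry shows a C5-N3 distance of 1.64 Å, and the bond orders add that the bond order of C5-N3 at the transition state, 0.77, is larger than that of C1-C7, 0.33. The fourth side of the ring has a C1-C5 bond order of 1.15 at the transition state.

How far has each bond come? In shares of the change in bond order, C7-N3 has made 46% of its change in bond order, and C1-C7 has made 67% of its change in bond order. For the other breaking bond, C5-N3 has made 23% of its change in bond order. Over the three, the three forming and breaking bonds have made 46% of their change in bond order on average. As to the place of the saddle point between the two sides, the blind forecast that the transition state would be central holds: the saddle point is central.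

How do the two sides compare in energy? The calculation gives a reaction energy of 21.1 kcal/mol. For the back reaction there is a reverse barrier above the separate products that comes to 41.1 kcal/mol.

How high is the climb in the forward direction? The saddle point stands for a 62.2 kcal/mol barrier above the reactant. Against that figure, the blind forecast of 58.0 kcal/mol for the barrier was 4.2 kcal/mol too low.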